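`CS[C:6]([O:2][C@@H:3](CC(F)(F)F)[CH2:8]C)=[S:5]>>C/[CH:8]=[CH:3]/CC(F)(F)F.CS[C:6](=[O:2])[SH:5]`

`CS[C:6]([O:2][C@@H:3](CC1OCCO1)[CH2:8]C)=[S:5]>>C/[CH:8]=[CH:3]/CC1OCCO1.CS[C:6](=[O:2])[SH:5]`

Read from left to right, both reactions drawn here are of one class: each is a Chugaev elimination.

The single change between the two structures is the group at the end of one side chain: the trifluoromethyl member carries a trifluoromethyl group there, and the 1,3-dioxolan-2-yl member carries a 1,3-dioxolan-2-yl group. The latter is a ring of five atoms, two oxygens and three carbons, joined through the carbon between the two oxygens. In both members the changed group is bonded to an unlabelled methylene carbon, and that methylene is bonded to C3. The group therefore sits further off, one carbon removed from a reacting atom.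

Each reactant is a methyl xanthate ester of a secondary alcohol. C3 carries O2 and C8, the methylene of an ethyl group, and C8 holds H8. O2 is bonded to C6, which carries S5 as a thione sulfur and a methylthio group. In both reactions H8-S5 forms, H8-C8 breaks and C3-O2 breaks. C8-C3 rises to a double bond, O2-C6 rises to a double bond, and C6-S5 drops to a single bond. H8, C8, C3, O2, C6 and S5 make up the ring of six atoms at the transition state. The products are a trans alkene, `C/[CH:8]=[CH:3]/CC(F)(F)F` and `C/[CH:8]=[CH:3]/CC1OCCO1` respectively, and, from both reactions, `CS[C:6](=[O:2])[SH:5]`, in which C6 carries O2 as a carbonyl oxygen and S5 holds the former H8.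

Each structure is the one optimised in the gas phase, with the solvent model added by a single-point calculation; a gap is called only where it is larger than 1.0 kcal/mol; the kind of energy and the level stay the same throughout: electronic energy, at B3LYP-D3(BJ)/def2-SVP; a barrier means, for both members, the height above the reactant at its lowest located minimum.

In the gas phase the barrier is 38.4 kcal/mol for the trifluoromethyl member and 36.7 kcal/mol for the 1,3-dioxolan-2-yl member; the gap is 1.7 kcal/mol, and the lower barrier is the 1,3-dioxolan-2-yl member's.

For the trifluoromethyl member the barrier in a conductor-like polarizable continuum model of toluene is 37.7 kcal/mol, for the 1,3-dioxolan-2-yl member it is 35.1 kcal/mol; the 1,3-dioxolan-2-yl member's is the lower by 2.6 kcal/mol.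

With the change of medium the trifluoromethyl member's barrier moves by -0.7 kcal/mol and the 1,3-dioxolan-2-yl member's by -1.6 kcal/mol; the gap, the 1,3-dioxolan-2-yl member's barrier less the trifluoromethyl member's, goes from -1.7 kcal/mol to -2.6 kcal/mol: a move of 0.9 kcal/mol.

Taking the counted pairs of the class together, 119 pairs of 134 reactions, the same change of medium moves a barrier by 0.8 kcal/mol in the median and a pair's gap by 0.3 kcal/mol, sizes without sign; eight of ten gaps move by 0.6 kcal/mol or less; 86 of the pairs have a gap that is called in the gas phase: in the conductor-like model of toluene the order is kept in 80 of these, turned round in none and too close to call in 6; this pair is among those counted.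

When a further pair of the class is taken up, the gap in the conductor-like model of toluene is usually found within 0.6 kcal/mol of the gap in the gas phase; the barriers themselves move at least twice as far: 0.8 kcal/mol in the median against 0.3 kcal/mol; the 0.6 kcal/mol comes from the spread of the gaps' moves and says nothing of the error of the continuum model.

For this pair the gap's move is 0.9 kcal/mol: beyond the 0.6 kcal/mol that covers eight cases of ten; the 1,3-dioxolan-2-yl member has the lower barrier in the gas phase and in the conductor-like model of toluene alike: the order holds.

How often such an estimate holds was counted on some computed cases of the class; for further cases it may hold less often.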